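Look at what stands on the board: `[CH:7]#[N+:2][S-:4].FC(F)(F)[N:6]=[CH2:8]>>FC(F)(F)[N:6]1[S:4][N:2]=[CH:7][CH2:8]1`. Start with the groups on the reacting atoms. C7 carries one hydrogen and is drawn with a triple bond to N2, which bears a positive formal charge. S4 stands next to N2, bears the negative formal charge and has no other neighbour. In the other molecule, N6 carries the trifluoromethyl group, and C8 is a methylene end, double-bonded to N6.

As drawn, from left to right, this step is a 1,3-dipolar cycloaddition of a nitrile sulfide to an imine. This way round is computed here as a rival to the other one; whether partners of these two kinds take it in an experiment is not said here.

What must change? Two bonds form, C7-C8 and S4-N6. C8-N6 drops to a single bond, and C7-N2 is drawn triple on the left of the arrow and double on the right. And what do you get? A five-membered ring with one sulfur, two nitrogens and two carbons in it.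

Now the open questions. How high is the barrier of this step? Is there one number for one saddle point, or are there several, and what does each of them depend on?

Before any height, fix the terms: unless something else is named, an energy here is an electronic energy at ωB97M-V/def2-TZVP on geometries from B3LYP-D3(BJ)/def2-SVP in the gas phase, and a barrier is counted from the separated molecules. Your starting point is a barrier of 11.1 kcal/mol in electronic energy above the separated molecules at ωB97M-V/def2-TZVP//B3LYP-D3(BJ)/def2-SVP in the gas phase. Where does zero-point energy put the saddle point? It stands at a barrier of 12.4 kcal/mol in electronic energy with zero-point energy above the separated molecules at ωB97M-V/def2-TZVP//B3LYP-D3(BJ)/def2-SVP in the gas phase. And enthalpy? Here, going from electronic energy to enthalpy at B3LYP-D3(BJ)/def2-SVP in the gas phase moves the barrier, counted from the separated molecules, by 0.4 kcal/mol, which counts as about the same.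

What does free energy make of the same saddle point? The harmonic treatment gives a barrier of 23.4 kcal/mol in free energy (harmonic, 1 atm) above the separated molecules at ωB97M-V/def2-TZVP//B3LYP-D3(BJ)/def2-SVP in the gas phase. Treat the low modes after Grimme, and the same saddle point comes to a barrier of 23.8 kcal/mol in free energy (low modes after Grimme, 1 atm) above the separated molecules at ωB97M-V/def2-TZVP//B3LYP-D3(BJ)/def2-SVP in the gas phase.

The last choice in this line is the standard state. The standard state of a free energy for a dissolved species is the reference concentration at which that species is counted, as against a reference pressure for a gas. On that reference, the harmonic treatment gives a barrier of 21.5 kcal/mol in free energy (harmonic, 1 M) above the separated molecules at ωB97M-V/def2-TZVP//B3LYP-D3(BJ)/def2-SVP in the gas phase. With the low modes after Grimme, you arrive at a barrier of 21.9 kcal/mol in free energy (low modes after Grimme, 1 M) above the separated molecules at ωB97M-V/def2-TZVP//B3LYP-D3(BJ)/def2-SVP in the gas phase.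

Where does the step lead, once the ring is closed? The path shows a reaction energy in electronic energy between the minima at the two ends of the path at B3LYP-D3(BJ)/def2-SVP in the gas phase that comes to -26.0 kcal/mol. The calculation shows a reaction energy in electronic energy between the minima at the two ends of the path at ωB97M-V/def2-TZVP//B3LYP-D3(BJ)/def2-SVP in the gas phase that comes to -35.6 kcal/mol.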